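The azide `Clc1ccc([N:8]=[N+:2]=[N-:9])cc1` carries a chlorophenyl group on N8, while the central nitrogen N2 and the terminal nitrogen N9 bear no substituent. The alkyne `C[C:5]#[C:6]C(F)F` has a methyl group on C5 and a difluoromethyl group on C6. The step as drawn is `Clc1ccc([N:8]=[N+:2]=[N-:9])cc1.C[C:5]#[C:6]C(F)F>>C[c:5]1[n:8](-c2ccc(Cl)cc2)[n:2][n:9][c:6]1C(F)F`.

The step drawn here, read from left to right, is a 1,3-dipolar cycloaddition of an azide to an alkyne.

Two bonds form, N8-C5 and N9-C6. The drawn product places the methyl-bearing C5 next to the aryl-bearing N8, and the difluoromethyl-bearing C6 next to N9. Its ring joins C5, C6, N8, N2 and N9.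

The saddle point for this step and the minima on both sides were optimised at B3LYP-D3(BJ)/def2-SVP, and at the saddle point the reacting atoms form a ring of five atoms. The levels PBE0-D3(BJ)/def2-SVP and ωB97X-D/def2-SVP enter as single points on those geometries. Two questions are open here. How far does the barrier for this one saddle point differ from level to level, and what value does each level assign to it? For the energies below, the setting, unless another is named: electronic energy, B3LYP-D3(BJ)/def2-SVP, the gas phase, with a barrier measured from the complex of the two partners.

The shifts come first, taken one level after the other. Going from B3LYP-D3(BJ)/def2-SVP to PBE0-D3(BJ)/def2-SVP//B3LYP-D3(BJ)/def2-SVP, in electronic energy in the gas phase, moves the barrier, counted from the complex of the two partners, by 0.7 kcal/mol: the two values count as about the same. Turning to the second of the single-point levels, going from B3LYP-D3(BJ)/def2-SVP to ωB97X-D/def2-SVP//B3LYP-D3(BJ)/def2-SVP, in electronic energy in the gas phase, raises the barrier, counted from the complex of the two partners, by 3.3 kcal/mol. As for the barriers themselves, the barrier in electronic energy above the complex of the two partners in the gas phase, always with the saddle point and the minima on both sides as optimised at B3LYP-D3(BJ)/def2-SVP, comes to 22.2 kcal/mol at B3LYP-D3(BJ)/def2-SVP, 21.5 kcal/mol at PBE0-D3(BJ)/def2-SVP and 25.5 kcal/mol at ωB97X-D/def2-SVP.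

There remains the energy of the whole step, from the complex of the two partners to the product `Cc1c(C(F)F)nnn1-c1ccc(Cl)cc1`. The calculation on the optimised minima arrives at a reaction energy of -64.2 kcal/mol in electronic energy between the minima at the two ends of the path at B3LYP-D3(BJ)/def2-SVP in the gas phase. The first set of single points gives a reaction energy of -73.6 kcal/mol in electronic energy between the minima at the two ends of the path at PBE0-D3(BJ)/def2-SVP//B3LYP-D3(BJ)/def2-SVP in the gas phase. The second set gives a reaction energy of -72.1 kcal/mol in electronic energy between the minima at the two ends of the path at ωB97X-D/def2-SVP//B3LYP-D3(BJ)/def2-SVP in the gas phase. Outside that comparison, ωB97M-V/def2-TZVP, which benchmarks usually find more accurate, gives this step a reaction energy of -68.0 kcal/mol on the same geometries.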